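At the reactant end stands `O=[N+]([O-])[C@@H]1C[C@H:3]2[N:1]=[N:9][C@@H:8]1[CH:6]=[N:2]2`, a bicyclic molecule with two bridgehead carbons, C3 and C8. Three bridges of two atoms each run between them. One bridge is made of N1 and N9, joined by a double bond, with N1 on C3 and N9 on C8. Another is made of N2 and C6, which share a double bond, with N2 on C3 and C6 on C8. The third is saturated: a methylene carbon on C3, and beside it the carbon that carries the nitro group, which is bonded to C8. Each of C3, C6 and C8 carries one hydrogen. Any two of the bridges, taken with the bridgeheads, close a six-membered ring.

The step as drawn is `O=[N+]([O-])[C@@H]1C[C@H:3]2[N:1]=[N:9][C@@H:8]1[CH:6]=[N:2]2>>O=[N+]([O-])[C@@H]1C[CH:3]=[N:2][CH:6]=[CH:8]1.[N:9]#[N:1]`. As drawn, from left to right, this step is a retro-Diels-Alder loss of dinitrogen from the bicyclic adduct of an azine and an alkene.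

Set the two sides against each other, and two bonds must break: C8-N9 and N1-C3. The atoms N1 and N9 leave as `[N:9]#[N:1]`, and N9-N1 becomes the triple bond of that molecule. In the remaining ring, `O=[N+]([O-])[C@H]1[CH:8]=[CH:6][N:2]=[CH:3]C1`, C3-N2 rises to a double bond, C8-C6 rises to a double bond, and N2-C6 drops to a single bond. The methylene carbon and the carbon with the nitro group keep their bonds as drawn.

Unless something else is named, an energy here is an electronic energy at B3LYP-D3(BJ)/def2-SVP in the gas phase, and a barrier is counted from the minimum at the reactant end of the path. The charges are IAO charges and the bond orders are of Wiberg's kind, in the IAO basis.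

How long are C8-N9 and N1-C3 close to the reactant end of the path, and where does the energy stand there? At 1% of the stretch of the path in which the bonds change the electronic energy at B3LYP-D3(BJ)/def2-SVP in the gas phase is 1.2 kcal/mol above the minimum at the reactant end of the path, with C8-N9 at 1.59 Å (bond order 0.87), N1-C3 at 1.55 Å (0.89).

Where along the stretch does the transition state lie? The transition state lies at 25% of the stretch of the path in which the bonds change.

And what do C8-N9 and N1-C3 measure at that point? At 25% of the stretch of the path in which the bonds change the electronic energy at B3LYP-D3(BJ)/def2-SVP in the gas phase is 6.5 kcal/mol above the minimum at the reactant end of the path, with C8-N9 at 1.86 Å (bond order 0.56), N1-C3 at 1.77 Å (0.61).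

How high is the barrier? In the calculation, the climb comes out as a 6.5 kcal/mol barrier in electronic energy above the minimum at the reactant end of the path at B3LYP-D3(BJ)/def2-SVP in the gas phase. Beside it stands a 9.9 kcal/mol barrier in electronic energy above the minimum at the reactant end of the path at ωB97M-V/def2-TZVP//B3LYP-D3(BJ)/def2-SVP in the gas phase.

How far have the bond changes come at the saddle point? Judged by how far the bond changes have come at the transition state, 37% on average (under 40% early, over 60% late), the transition state is early; the per cent of the stretch says where it lies on the way, which is another measure. Along the path the bonds change in one stage.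

How do C8-N9 and N1-C3 stand further along, on the way toward dinitrogen and the six-membered ring? At 77% of the stretch of the path in which the bonds change the electronic energy at B3LYP-D3(BJ)/def2-SVP in the gas phase is 15.7 kcal/mol below the minimum at the reactant end of the path, with C8-N9 at 2.34 Å (bond order 0.10), N1-C3 at 2.31 Å (0.10).

The point at 77% of that stretch is not the path's end: its energy stands 19.4 kcal/mol above the minimum at the product end of the path. The calculation gives a -35.1 kcal/mol reaction energy in electronic energy between the minima at the two ends of the path at B3LYP-D3(BJ)/def2-SVP in the gas phase.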